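`c1ccc(-c2nc3c(N)nc[n:6]c3nc2-c2cccc(O)c2)cc1O.C[CH2:9][Br:3]`

N6-C9 and C9-Br3 are the two bonds I have to deal with in `c1ccc(-c2nc3c(N)nc[n:6]c3nc2-c2cccc(O)c2)cc1O.C[CH2:9][Br:3]>>c12c([n+:6]([CH2:9]C)cnc1N)nc(-c1cc(ccc1)O)c(-c1cccc(c1)O)n2.[Br-:3]`. N6-C9 forms and C9-Br3 breaks. As drawn, the step is a displacement of halide from an alkyl halide by the ring nitrogen of a pyridine-type ring. N6 is a nitrogen of the six-membered ring that carries the amino group. It bears no formal charge in the substrate and a formal positive charge in the product. C9 is the methylene carbon of the bromoethane. Br3 ends up as bromide. Two hydroxyphenyl groups are attached to the other ring, and their bonds stay off my list.

So I have one saddle point and several questions. How high is it? In which kind of energy? Counted from what? I take them in turn.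

I fix the terms: gas-phase electronic energy is meant, measured from the isolated molecules, save where noted. Behind both geometries and energies stands the neural network potential OrbMol v2. This step has a barrier that comes to 19.5 kcal/mol above the separate molecules, in electronic energy. A single starting conformer stands behind the barrier.

That is the bare number. I go on to the next kind of energy the calculation offers, which brings in the low modes after Grimme. That treatment places each vibration between an oscillator and a free rotor, the softer the vibration the closer to the rotor. Free energy (1 atm, 298 K, Grimme's treatment of low modes) in place of electronic energy raises the barrier measured from the isolated molecules by 14.0 kcal/mol. The step now has a barrier that comes to 33.5 kcal/mol above the separated molecules, in free energy.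

Now the remaining question. Where does the count begin? The two partners also form a minimum together, on the reactant side of the saddle point. I move my zero there. The electronic barrier is 9.0 kcal/mol higher from the complex of the two partners than from the isolated molecules. With this zero this step has a barrier that comes to 28.5 kcal/mol above the partners' complex, in electronic energy. Beside it I write down a barrier that comes to 29.5 kcal/mol above the two partners' complex, in free energy. The potential stands in for ωB97M-V in def2-TZVPD.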